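In `FC(F)[CH2:4][OH:7].Fc1cc(F)cc([N:1]=[CH2:2])c1>>FC(F)[CH:4]=[O:7].Fc1cc(F)cc([NH:1][CH3:2])c1`, N1 carries a 3,5-difluorophenyl group, and C4 carries a difluoromethyl group. H4-C2 and H7-N1 form, H4-C4 and O7-H7 break, C4-O7 rises to a double bond and C2-N1 drops to a single bond.

What is varied? In the second member the imine is `[CH2:2]=[N:1]c1cccc(Cl)c1`, with a 3-chlorophenyl group on N1 and the same alcohol. The change therefore sits on an atom that forms a bond in this step. Each halogen stands meta to the ring carbon bonded to N1.

What should this change do to the barrier? The forecaster reasoned that a withdrawing aryl group on N1 should make C2 a better acceptor for H4, while N1 should become a weaker base toward H7. The forecaster judged the transfer of H4 to carry the main weight of the barrier, and it argued that the difluoromethyl group should make C4 a reluctant source of that hydrogen. A gain at C2 should therefore outweigh the loss at N1. The forecaster argued that two meta fluorines should drain the ring harder than one meta chlorine, so the 3,5-difluorophenyl member should have the more electrophilic C2 and the lower barrier. The forecaster concluded that the gap between the two barriers should be small but clear, with meta halogens acting only inductively.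

Unless the sentence names something else, read every energy as electronic energy at ωB97M-V/def2-TZVP on geometries from B3LYP-D3(BJ)/def2-SVP in the gas phase and every barrier as measured from the separated molecules. The blind forecast that the 3,5-difluorophenyl member would have the lower barrier holds: the barrier in electronic energy above the separated molecules at ωB97M-V/def2-TZVP//B3LYP-D3(BJ)/def2-SVP in the gas phase for the 3-chlorophenyl member, 29.7 kcal/mol, is higher than that for the 3,5-difluorophenyl member, 28.2 kcal/mol. On the size of the gap, the blind forecast of 1.5 kcal/mol for the gap by which the 3,5-difluorophenyl member would lie below the other, both barriers taken in electronic energy above the separated molecules at ωB97M-V/def2-TZVP//B3LYP-D3(BJ)/def2-SVP in the gas phase, came out exactly right, which counts as a hit.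

How do the two members stand when set side by side? In the calculation, the barrier in electronic energy above the separated molecules at ωB97M-V/def2-TZVP//B3LYP-D3(BJ)/def2-SVP in the gas phase of the 3,5-difluorophenyl member lies 1.5 kcal/mol below that of the 3-chlorophenyl member.

How far has each bond come at the saddle point? Bond orders are Wiberg bond orders in the IAO basis, at B3LYP-D3(BJ)/def2-SVP. The aryl group stands on N1, and the inquiry opens with H7-N1. At the transition state of the 3,5-difluorophenyl member, H4-C2 is less advanced than H7-N1, and at the transition state of the 3,5-difluorophenyl member, H7-N1 is further along than H4-C4. On the 3-chlorophenyl side, at the transition state of the 3-chlorophenyl member, H4-C2 is less advanced than H7-N1, and at the transition state of the 3-chlorophenyl member, H7-N1 is further along than H4-C4.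

What of O7-H7, the bond that releases the hydrogen bound for N1? O7-H7 is further along than H4-C2 at the transition state of the 3,5-difluorophenyl member, and at the transition state of the 3,5-difluorophenyl member, O7-H7 is further along than H4-C4. O7-H7 is further along than H4-C2 at the transition state of the 3-chlorophenyl member, and at the transition state of the 3-chlorophenyl member, H4-C4 is less advanced than O7-H7.

What of H4, passing from C4 to C2? At the transition state of the 3,5-difluorophenyl member, H4-C4 and H4-C2 are about equally far along. At the transition state of the 3-chlorophenyl member, H4-C4 and H4-C2 are about equally far along.

How do the distances and the evenness of the bond changes compare? The two members are about the same in the H4-C2 distance, the H7-N1 distance, the H4-C4 distance, the O7-H7 distance, the mean share of their change in bond order that the four forming and breaking bonds have made and the synchronicity, all at the transition state. As to the position of the saddle point on the path, the transition state is central in both members.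

Where does the step end? Between the relaxed products and reactants, the reaction energy in electronic energy between the separate, relaxed molecules of the two sides at ωB97M-V/def2-TZVP//B3LYP-D3(BJ)/def2-SVP in the gas phase for the 3-chlorophenyl member, -3.6 kcal/mol, and that for the 3,5-difluorophenyl member, -4.5 kcal/mol, are about the same.

What do the barriers look like on the geometries' own footing? There, the barrier in electronic energy above the separated molecules at B3LYP-D3(BJ)/def2-SVP in the gas phase for the 3-chlorophenyl member, 18.3 kcal/mol, is higher than that for the 3,5-difluorophenyl member, 16.0 kcal/mol.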